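The ylide `[CH2-]/[N+](C)=C/C#N`, labelled `C/[N+:1]([CH2-:5])=[CH:6]\C#N`, carries a methyl group on N1, a hydrogen and a cyano group on C6, and two hydrogens on the methylene end C5; the alkyne `C#CCl`, labelled `Cl[C:7]#[CH:2]`, carries a chlorine on C7 and a hydrogen on C2. The product side holds one molecule, `CN1CC=C(Cl)[C@@H]1C#N`, labelled `C[N:1]1[CH2:5][CH:2]=[C:7](Cl)[C@@H:6]1C#N`. As drawn, from left to right, this step is a 1,3-dipolar cycloaddition of an azomethine ylide to an alkyne. Two bonds form: C6-C7 joins the cyano-bearing carbon of the ylide to the chlorine-bearing carbon of the alkyne, and C5-C2 joins the methylene end to the hydrogen-bearing alkyne carbon. C7-C2, a triple bond in the alkyne, is a double bond in the product, and the double bond between nitrogen and the cyano-bearing carbon of the ylide is a single bond there. No pair of atoms bonded on the left is parted on the right. The ylide has a positive formal charge on N1 and a negative one on C5, and the product has neither. The product contains a five-membered ring of one nitrogen and four carbons. Its cyano-bearing ring carbon is a stereocentre, drawn with one defined configuration. The geometries come from B3LYP-D3(BJ)/def2-SVP and stay the same at both levels; electronic energies in the gas phase are used throughout; each reaction energy is taken between the separate, relaxed molecules of the two sides. This step's reaction energy reads -77.6 kcal/mol at M06-2X/def2-TZVP and -83.6 kcal/mol at ωB97M-V/def2-TZVP, a shift of -6.0 kcal/mol. For this class (482 counted steps), the shift has its median at -5.5 kcal/mol; -6.7 kcal/mol to -4.3 kcal/mol holds eight of ten; this step, one of those counted, lies inside that span. On a further step of the class, the class's rule gives that step's reaction energy at ωB97M-V/def2-TZVP as the one at M06-2X/def2-TZVP less 5.5 kcal/mol; 1.2 kcal/mol is the margin, as far as that span reaches from the median; the margin is on the shift between the two levels alone, not on how accurate either level is. On this step: -77.6 kcal/mol less 5.5 kcal/mol gives -83.1 kcal/mol; the calculation at ωB97M-V/def2-TZVP has -83.6 kcal/mol; the two values lie 0.5 kcal/mol apart, inside the margin.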